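`CC[C:1]#[N+:6][O-:9].COC(=O)[C:3](CO)=[CH2:2]`

Start with the ring of five reacting atoms at the saddle point: C1, N6 and O9 from one partner, C3 and C2 from the other. Here is the whole reaction as drawn: `CC[C:1]#[N+:6][O-:9].COC(=O)[C:3](CO)=[CH2:2]>>CC[C:1]1=[N:6][O:9][CH2:2][C@:3]1(CO)C(=O)OC`.

What are the two partners? On the left you have the nitrile oxide `CC[C:1]#[N+:6][O-:9]`: an ethyl group on C1, a triple bond from C1 to N6, and a single bond from N6, with its formal plus charge, to O9, with its formal minus charge. Beside it stands the alkene `[CH2:2]=[C:3](CO)C(=O)OC`, whose C2 is a methylene end and whose C3 bears a hydroxymethyl group and a methyl ester group.

Which ends meet? Read that off the product, `CC[C:1]1=[N:6][O:9][CH2:2][C@:3]1(CO)C(=O)OC`. C1 joins C3, and O9 joins C2. So the C1-C3 bond forms and the O9-C2 bond forms in the same step. The product holds a five-membered ring, running from C1 through N6, O9, C2 and C3 and back to C1.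

What becomes of the multiple bonds you started with? C1-N6 drops to a double bond, and C3-C2 drops to a single bond. N6-O9 is drawn as a single bond on both sides of the arrow, and the product is drawn with neither formal charge.

Now look at C3. In the alkene it has three neighbours; in the product it has four, all of them carbon: C1, C2, the ester carbon and the hydroxymethyl carbon. The product is drawn with a defined configuration at that centre. The hydroxyl oxygen takes part in no bond change here. At the saddle point you are looking at, the ester carbonyl group is s-trans to the reacting C3-C2 double bond.

No structure was relaxed in a solvent: each number there rests on single points at the gas-phase geometries and is set against the gas phase; energies are electronic, at B3LYP-D3(BJ)/def2-SVP, the barrier counted from the complex of the two partners; 0.5 kcal/mol or less counts as about the same.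

For this step the calculation finds a barrier of 14.6 kcal/mol in the gas phase.

For acetonitrile, the conductor-like model raises the barrier by 1.0 kcal/mol; SMD raises it by 0.9 kcal/mol.

The methylene end C2 carries two hydrogens on both sides of the arrow.

For toluene, the conductor-like model raises the barrier by 0.5 kcal/mol; SMD raises it by 0.8 kcal/mol: the first counts as about the same as in the gas phase.

Acetonitrile and toluene leave the barrier about where the other does, 0.5 kcal/mol apart, both in the conductor-like model.

C1 keeps its ethyl group on both sides of the arrow.

Charges are IAO charges.

The labelled atoms are C1, N6 and O9 of the nitrile oxide and C3 and C2 of the alkene, and at them the C1-C3 and O9-C2 bonds form, C1-N6 drops to a double bond and C3-C2 drops to a single bond.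

Signs aside, the labelled atoms bear 0.15 e less charge at the transition state than at the reactant end of the path.

Of every 100 steps computed alike whose labelled atoms bear over 0.10 e less charge, signs aside, at the transition state, acetonitrile in the conductor-like model lowers the barrier in 30, leaves it about the same in 35 and raises it in 35: this step is one of the 35 with the higher barrier; in SMD acetonitrile raises this step's barrier.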